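`CC(C)c1ccc(NC(=O)[O:1][C@@H:2]2[CH2:5][CH2:4][CH2:6][N:3]([CH2:8]c3ccccc3)[CH2:7]2)cc1`

A benzyl group hangs from N3 through C8, and a carbamate hangs from C2 through O1, with an isopropyl-bearing aryl ring at its far end. Here is the whole molecule: `CC(C)c1ccc(NC(=O)[O:1][C@@H:2]2[CH2:5][CH2:4][CH2:6][N:3]([CH2:8]c3ccccc3)[CH2:7]2)cc1` The moving part is the ring itself, C2-C7-N3-C6-C4-C5, and the groups on it ride along. The step is a piperidine ring leaving its chair. The chair is the one in which O1 on C2 is axial and C8 on N3 is equatorial, and whether this chair is the lower of the two was not computed. OrbMol v2 (a neural network potential) produced both energies and geometries.

The forecaster took the ring as an almost unstrained chair and started from the familiar cost of leaving such a chair, which forced ring torsions through eclipsing at a half-chair-like geometry and left part of that torsional strain in the twist-boat. Swapping a ring carbon for N3 seemed to help a little, for nitrogen carried a hydrogen fewer to eclipse and its pyramid was soft, and the forecaster put both the barrier and the end point a little below the all-carbon values. O1 began axial, on the same face as the axial lone pair on N3 and the axial hydrogen on C4, and the forecaster read that repulsion as lifting the starting minimum. The twist-boat could turn O1 pseudo-equatorial and release it, which the forecaster thought would trim both the barrier and the reaction energy further. The benzyl group on N3 was judged to stay outward and add little cost, swinging clear of the ring hydrogens. The carbamate and the aryl ring looked remote, and any weak contact between carbamate and benzyl ring seemed unlikely to dominate.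

Here is what the calculation found. The potential mimics ωB97M-V in def2-TZVPD. The two minima are a chair and a twist-boat. The ring's puckering amplitude goes from 0.57 Å in the chair to 0.60 Å in the transition state and to 0.80 Å in the twist-boat. The angle sum at N3 is about 335° in the chair, 334° at the saddle point and about 340° in the twist-boat. The measure is gas-phase electronic energy, from the first minimum, save where noted. The ring needs a climb of 9.8 kcal/mol in electronic energy to the saddle point. One initial conformer underlies the barrier. The vibrational treatment gives 9.9 kcal/mol as the free energy of activation at 298 K (low modes treated after Grimme). On the barrier in electronic energy the forecaster said 9.6 kcal/mol, which is 0.2 kcal/mol too low. Counted from the start, the final form is 5.3 kcal/mol higher in electronic energy. For the end minus the start in electronic energy the guess stood at 4.6 kcal/mol, 0.7 kcal/mol too low. In free energy at 298 K, the end minus the start is 4.9 kcal/mol, and the twist-boat sits behind a return barrier of 4.5 kcal/mol in electronic energy. The other chair lies beyond this step and was not computed.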